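In the diene `C[C:8](=[CH2:9])/[CH:7]=[CH:1]/Cl` the terminal carbon C1 bears a chlorine atom and its neighbour C7 bears one hydrogen. The other terminus, C9, is a methylene end next to C8, which carries a methyl group. In the alkyne `C[C:4]#[C:6]C#N` the two triple-bonded carbons differ: C6 bears the cyano group and C4 a methyl group. The two termini of the diene can meet the two alkyne carbons in two orientations, and these are the two rival paths. Path 2 joins C9 to C6 and C1 to C4: `C[C:8](=[CH2:9])/[CH:7]=[CH:1]/Cl.C[C:4]#[C:6]C#N>>C[C:8]1=[CH:7][C@@H:1](Cl)[C:4](C)=[C:6](C#N)[CH2:9]1`. Path 1 joins C9 to C4 and C1 to C6: `C[C:8](=[CH2:9])/[CH:7]=[CH:1]/Cl.C[C:4]#[C:6]C#N>>C[C:8]1=[CH:7][C@H:1](Cl)[C:6](C#N)=[C:4](C)[CH2:9]1`. Each path closes a six-membered ring with two ring double bonds, `C[C:8]1=[CH:7][C@@H:1](Cl)[C:4](C)=[C:6](C#N)[CH2:9]1` on path 2 and `C[C:8]1=[CH:7][C@H:1](Cl)[C:6](C#N)=[C:4](C)[CH2:9]1` on path 1. Path 2 places the chlorine-bearing C1 beside the methyl-bearing C4 and the methylene C9 beside the cyano-bearing C6. Path 1 places C1 beside the cyano-bearing C6 and C9 beside the methyl-bearing C4. On both paths C8-C7 gains double-bond character, C9-C8 and C7-C1 drop to single bonds, and C6-C4 drops to a double bond.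

From these structures the forecaster reasoned that the chlorine lone pair on C1 and the methyl group on C8 would both make C9 the more nucleophilic terminus. It reasoned that the cyano group on C6 would leave C4 the more electrophilic alkyne carbon. The forecaster argued that the polarity of both partners would pair C9 with C4 and C1 with C6. The forecaster judged that joining the chlorine-bearing C1 to the methyl-bearing C4 on path 2 would put two substituents on adjacent forming-bond carbons. The forecaster expected that path 1 would have the lower barrier.

Unless the sentence names something else, read every energy as electronic energy at ωB97M-V/def2-TZVP on geometries from B3LYP-D3(BJ)/def2-SVP in the gas phase and every barrier as measured from the separated molecules. As to the two barriers, the blind forecast that path 1 would have the lower barrier does not hold: the barrier in electronic energy above the separated molecules at ωB97M-V/def2-TZVP//B3LYP-D3(BJ)/def2-SVP in the gas phase on path 2, 23.2 kcal/mol, and that on path 1, 24.1 kcal/mol, are about the same.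

On each path the reacting atoms form a ring of six atoms at the transition state. How long are the two forming bonds at each saddle point? The calculation finds 2.27 Å for C9-C6 and 2.32 Å for C1-C4 at the transition state of path 2. For the rival saddle point, the optimised structure has 2.09 Å for C9-C4 and 2.56 Å for C1-C6 at the transition state of path 1.

With both barriers named, the gap between them comes next. The barrier in electronic energy above the separated molecules at ωB97M-V/def2-TZVP//B3LYP-D3(BJ)/def2-SVP in the gas phase of path 1 and that of path 2 lie 0.9 kcal/mol apart, which counts as about the same. Path 2 and path 1 lie too close to name a winner.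

What then sets the two saddle points apart? One question is how evenly the two new bonds form. Bond orders are Wiberg bond orders in the IAO basis, at B3LYP-D3(BJ)/def2-SVP. The synchronicity at the transition state of path 1, 0.63, is smaller than that at the transition state of path 2, 0.98. Bond by bond, at the transition state of path 2, C9-C6 and C1-C4 are about equally far along, whereas at the transition state of path 1, C9-C4 is further along than C1-C6. A second question is how far bond formation has come on average. The mean share of their change in bond order that the two forming bonds have made at the transition state of path 2, 28%, and that at the transition state of path 1, 29%, are about the same. As to position along the reaction coordinate, the transition state is early in both paths. The two ring products are the next point of comparison. The reaction energy in electronic energy between the separate, relaxed molecules of the two sides at ωB97M-V/def2-TZVP//B3LYP-D3(BJ)/def2-SVP in the gas phase on path 2, -64.7 kcal/mol, and that on path 1, -64.3 kcal/mol, are about the same. A second pair of barriers stands beside the first: the barrier in electronic energy above the separated molecules at B3LYP-D3(BJ)/def2-SVP in the gas phase on path 2, 17.4 kcal/mol, and that on path 1, 17.0 kcal/mol, are about the same.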